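Take the two bonds that change in `Fc1c(cc(cc1)[C@@H]1CCNC[C@H]1NC(=O)c1sc(Cl)c(-c2[c:8]([Cl:4])cnn2C)c1)F.C[S-:5]>>N1C[C@H]([C@@H](CC1)c1cc(F)c(cc1)F)NC(c1cc(c(Cl)s1)-c1n(C)nc[c:8]1[S:5]C)=O.[Cl-:4]`: C8-S5 forms and C8-Cl4 breaks. What happens here is an attack by an anionic nucleophile at a halogen-bearing aromatic carbon. Look at the drawing. C8 is a ring carbon of the substrate and bears Cl4, while S5 carries the negative charge of the methanethiolate. Does the other chlorine take part? The one on the sulfur-containing ring stands in the product as well, and its bond is unchanged.

Now to the word this lecture is about: the barrier. One saddle point lies between these two sides. How many numbers can you quote for it? Which kind of energy do you mean, and from which zero do you count?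

Fix a convention: the scale is gas-phase electronic energy, from the separated molecules, except where stated. Structures and energies come from OrbMol v2, a neural network potential. How high is the saddle point under that convention? The computation returns a barrier that comes to 2.9 kcal/mol in electronic energy above the isolated molecules. The path was traced from a single starting conformer.

Now keep the zero and change the kind of energy. What happens when you go from electronic energy straight to free energy? Free energy (Grimme's treatment of low modes, 298 K, 1 atm) in place of electronic energy raises the barrier counted from the separated molecules by 10.4 kcal/mol. You now have a barrier that comes to 13.3 kcal/mol in free energy above the separate molecules. And what do low modes after Grimme mean? That treatment gives each vibration an entropy between that of an oscillator and that of a free rotor, closer to the rotor the softer the vibration.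

Next, keep the saddle point and move the zero. Where do you count from? Two partners offer you two places: the isolated molecules, or the pair held together as one minimum. On the second zero you read a barrier that comes to 40.4 kcal/mol in electronic energy above the complex of both partners. In free energy the same zero carries a barrier that comes to 39.6 kcal/mol in free energy above the complex of the two partners. How far apart do the two zeros lie? From the complex of the two partners the electronic barrier is 37.5 kcal/mol higher than from the separate molecules.

Where does the step lead? The computation gives a -36.6 kcal/mol reaction energy in electronic energy from one end of the path to the other, where the products remain together as one complex (a count from the complex of the reactants, not from the isolated molecules). The potential imitates ωB97M-V/def2-TZVPD. One shift fitted to DFT on related steps lowered the energy of the saddle point by three tenths of a kcal/mol.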